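A cyanomethyl group sits on one end of the azide, and the other end carries no group at all; a methyl group sits on one carbon of the alkene, and a cyano group on the other. The step as drawn is `N#CC[N:5]=[N+:2]=[N-:4].C/[CH:7]=[CH:3]/C#N>>C[C@H:7]1[N:4]=[N:2][N:5](CC#N)[C@@H:3]1C#N`.

Which atom is which? The three nitrogens of the azide form the chain N5, N2, N4. N5 bears the cyanomethyl group and no formal charge, N2 in the middle bears a formal plus charge, and N4 at the end bears a formal minus charge. In the alkene, C7 bears the methyl group and C3 bears the cyano group, and the double bond between them is drawn trans.

Which atoms find each other? The product shows N5 bonded to C3 and N4 bonded to C7, so two new bonds form, N5-C3 and N4-C7. The carbon with the cyano group thus ends up beside the nitrogen with the cyanomethyl group, and the carbon with the methyl group beside the nitrogen that carries no group.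

What does the product look like? C3, C7, N4, N2 and N5 are joined in sequence and N5 is bonded back to C3, so a five-membered ring closes. The ring holds one double bond, between N2 and N4, and its atoms bear no formal charges. Both cyano groups and the methyl group are carried through as they stand, and none of their bonds is among those that change.

And the path between the two ends? All of this is written as one step, and at its transition state the reacting atoms form a ring of five atoms.

What does that step cost?

Energies are electronic, at B3LYP-D3(BJ)/def2-SVP; the barrier is counted from the complex of the two partners; each number in a solvent rests on single points at the gas-phase geometries and is set against the gas phase; 0.5 kcal/mol or less counts as about the same. The calculation finds a barrier of 22.1 kcal/mol in the gas phase for this step. Acetonitrile lowers the barrier by 1.3 kcal/mol in the conductor-like model and lowers it by 2.0 kcal/mol in SMD. Toluene lowers the barrier by 0.7 kcal/mol in the conductor-like model and lowers it by 0.8 kcal/mol in SMD. In the conductor-like model the barrier comes out 0.6 kcal/mol lower in acetonitrile than in toluene.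

The charges are IAO charges. The labelled atoms are the three azide nitrogens N5, N2 and N4 and the two alkene carbons C3 and C7: N5-C3 forms, N4-C7 forms, N5-N2 drops to a single bond, C3-C7 drops to a single bond, and N2-N4 is drawn double on both sides. At the transition state the labelled atoms bear 0.30 e less charge, signs aside, than at the reactant end of the path. Take 100 steps computed alike whose labelled atoms bear over 0.10 e less charge, signs aside, at the transition state: acetonitrile in the conductor-like model lowers the barrier in 31 of them, leaves it about the same in 38 and raises it in 31; this step is among the 31 with the lower barrier; in SMD acetonitrile lowers this step's barrier.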